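Question: how high is the barrier for closing the open chain `C[C-:8]=[N+:4]=[CH:5]/[C:2](O)=[CH:7]\O` to the five-membered ring `C[C:8]1=[N:4][CH:5]=[C:2](O)[CH:7]1O`, how long is the new bond at the transition state, and where along the path does that transition state lie?

The forecaster could see the two drawn structures, the list of bonds that change, and the method and medium to be used; no calculated energy, length or bond order was available to it. What the structures show is this. The chain runs C8, N4, C5, C2, C7, with a formal negative charge on C8 and a formal positive charge on N4. C8 carries a methyl group, and C2 and C7 each carry a hydroxyl group. In the product the two chain ends are joined, so C7-C8 forms and a ring of five atoms closes. C7-C2 drops to a single bond, C2-C5 rises to a double bond, and C5-N4 drops to a single bond. No bond is lost outright.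

The forecaster reasoned that the charged open chain is a high-energy species and that the ring should gain a new carbon-carbon bond while keeping a conjugated imine and enol. It expected an easy closure on those grounds. The forecaster thought the hydroxyl group on C7 would make that end rich in electrons, and it thought this should work against attack by the carbanion end and push the barrier up somewhat. The forecaster argued that the remaining cost would come from twisting the chain until C7 and C8 could reach each other with overlap along the chain still kept. The forecaster also reasoned that the step should release much energy, so the transition state should come while the forming bond is still long.

Now the calculation, beginning with geometry. At the saddle point the calculation gives C7-C8 measuring 2.50 Å at the transition state, against C7-C8 measuring 1.53 Å at the product end of the path. On this distance, the blind forecast of 2.30 Å for C7-C8 at the transition state was 0.20 Å too short.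

For the energies a convention is needed: energies are given in electronic energy at ωB97M-V/def2-TZVP//B3LYP-D3(BJ)/def2-SVP in the gas phase, unless something else is named, and a barrier is counted from the minimum at the reactant end of the path. The calculation gives a barrier in electronic energy above the minimum at the reactant end of the path at ωB97M-V/def2-TZVP//B3LYP-D3(BJ)/def2-SVP in the gas phase that comes to 15.2 kcal/mol. On this height, the blind forecast of 13.0 kcal/mol for the barrier in electronic energy above the minimum at the reactant end of the path at ωB97M-V/def2-TZVP//B3LYP-D3(BJ)/def2-SVP in the gas phase was 2.2 kcal/mol too low. Across the whole step the calculation gives a -46.5 kcal/mol reaction energy in electronic energy between the minima at the two ends of the path at ωB97M-V/def2-TZVP//B3LYP-D3(BJ)/def2-SVP in the gas phase.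

The remaining question is how far the bonds have come at the saddle point. Here bond orders are Wiberg bond orders in the IAO basis and charges are IAO charges, at B3LYP-D3(BJ)/def2-SVP. The calculation finds a C7-C8 bond order of 0.30 at the transition state, and C7-C8 has covered 26% of the way to its product bond order. Around the chain it finds a C7-C2 bond order of 1.38, a C2-C5 bond order of 1.32 and a C5-N4 bond order of 1.33. As for the course of these changes, along the path the bonds change in one stage. On the position of the transition state, the blind forecast that the transition state would be early holds: the transition state is early.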